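`COC(=O)C[C:8]#[N+:7][S-:5].COC(=O)[CH:1]=[CH2:3]>>COC(=O)C[C:8]1=[N:7][S:5][C@@H:1](C(=O)OC)[CH2:3]1`

`COC(=O)C[C:8]#[N+:7][S-:5].C[CH:1]=[CH2:3]>>COC(=O)C[C:8]1=[N:7][S:5][C@H:1](C)[CH2:3]1`

One class holds both reactions shown: taken from left to right as drawn, either one is a 1,3-dipolar cycloaddition of a nitrile sulfide to an alkene.

A single group separates the two reactions: the methoxycarbonyl member carries a methoxycarbonyl group on C1, where the methyl member carries a methyl group. The left-hand side of each reaction holds two separate molecules. One is common to both members, the nitrile sulfide, a chain of C8, N7 and S5 with a triple bond C8-N7, a positive formal charge on N7 and a negative formal charge on S5; C8 also bears a methylene group linked to an ester group. The other is the alkene, with a double bond C3-C1 and C3 as its methylene end. The right-hand side of each reaction holds one uncharged molecule with a five-membered ring. That ring runs through C8, N7, S5, C1 and C3. Two new bonds stand there: C8-C3 forms and S5-C1 forms. C8-N7 is a double bond on the right-hand side, and C3-C1 drops to a single bond. The changed group sits directly on C1, an atom whose bonds change, on both sides: on the alkene carbon on the left-hand side, and on the ring carbon bonded to S5 and C3 on the right-hand side.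

The four numbers rest on the structures optimised at B3LYP-D3(BJ)/def2-SVP, on which the harmonic frequencies are computed at the same level; only the kind of energy changes; level and medium stay B3LYP-D3(BJ)/def2-SVP and the gas phase; lower means more negative or less positive, and a lower member is named only where the two differ by more than 1.0 kcal/mol; one definition serves both members: right-hand side less left-hand side, taken between the separate, relaxed molecules of the two sides; the zero-point-corrected energy of a molecule is its electronic energy together with what its harmonic vibrations hold at absolute zero. In electronic energy, -47.9 kcal/mol is computed as the reaction energy of the methoxycarbonyl member, -49.0 kcal/mol as that of the methyl member, so that the methyl member lies 1.1 kcal/mol lower. In the zero-point-corrected energy the reaction energy of the methoxycarbonyl member is -43.9 kcal/mol and that of the methyl member -44.8 kcal/mol; with a difference of 0.9 kcal/mol no lower member is named. The difference, the methyl member's reaction energy less the methoxycarbonyl member's, is what a formal exchange would cost or give: the methyl member's reaction forwards together with the methoxycarbonyl member's backwards. On going from electronic energy to the zero-point-corrected energy the reaction energy of the methoxycarbonyl member shifts by +4.0 kcal/mol, the one of the methyl member by +4.2 kcal/mol; the difference reads -1.1 kcal/mol in electronic energy and -0.9 kcal/mol in the zero-point-corrected energy and so changes by 0.2 kcal/mol. For 1,131 pairs from 621 reactions of the class, the median shift of a reaction energy is 3.9 kcal/mol in size, the median change of a difference 0.3 kcal/mol; eight in ten differences change by 0.7 kcal/mol or less; ranking is possible in electronic energy for 879 pairs: in the zero-point-corrected energy the ranking comes out the same in 833, opposite in none, too close to call in 46; this pair was itself counted. Looking ahead to the next pair of this class, carry the difference in electronic energy over unchanged; eight times out of ten the difference in the zero-point-corrected energy lies within 0.7 kcal/mol of that; in 833 of the 879 ranked pairs the lower member stays the same; for a single reaction energy the median shift is 3.9 kcal/mol, two times the difference's 0.3 kcal/mol or more; whether the harmonic treatment is right in itself, these counts do not say. The rule, applied to this pair, misses by 0.2 kcal/mol, within the 0.7 kcal/mol allowed; the ranking that can be given in electronic energy, with the methyl member lower, is too close to call in the zero-point-corrected energy.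

How often such an estimate holds was counted on some computed cases of the class; for further cases it may hold less often.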